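`C/[C:2]([CH3:6])=[CH:7]/[CH:8]=[N:4]/C1CC1`

You have one bond to make, H6-N4, and one to break, H6-C6, in this reaction: `C/[C:2]([CH3:6])=[CH:7]/[CH:8]=[N:4]/C1CC1>>C[C:2](=[CH2:6])/[CH:7]=[CH:8]\[NH:4]C1CC1`. The step drawn here, read from left to right, is a [1,5] sigmatropic shift of hydrogen from a methyl group, cis to the imine carbon and facing the lone pair of nitrogen, to the nitrogen of a 1-azadiene, giving a dienamine. What do you start from? An imine: N4 carries a cyclopropyl group and is double-bonded to C8, C8 is joined to C7, and C7 is double-bonded to C2, which carries two methyl groups, C6 among them. And what do you end with? H6 passes from C6 to N4, which now bears the former H6 and the cyclopropyl group. C6 is a methylene end, as C6-C2 rises to a double bond. C2 now carries that methylene end and one methyl group. C2-C7 drops to a single bond. C7-C8 rises to a double bond, with C2 and N4 cis across it. C8-N4 drops to a single bond. Reaction energies are differences between the reactant and the product, each at its lowest located minimum; the energies are electronic, in the gas phase; both levels are run on one set of geometries, from B3LYP-D3(BJ)/def2-SVP. From M06-2X/def2-TZVP to ωB97M-V/def2-TZVP this step's reaction energy goes from 5.5 kcal/mol to 5.8 kcal/mol: a shift of +0.3 kcal/mol. Among the 71 steps counted for this class, the shift has a median of +1.1 kcal/mol, eight of ten from +0.7 kcal/mol to +1.4 kcal/mol; this step, one of those counted, lies under that span. On a further step of the class, the estimate of the reaction energy at ωB97M-V/def2-TZVP is the value at M06-2X/def2-TZVP plus 1.1 kcal/mol, give or take 0.4 kcal/mol, that span's farthest reach from its median; it is the shift's spread that the margin measures: how near either level comes to the true value is another matter. On this step: 5.5 kcal/mol plus 1.1 kcal/mol gives 6.6 kcal/mol, where ωB97M-V/def2-TZVP gives 5.8 kcal/mol, a gap of 0.8 kcal/mol, outside the margin.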